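Start with the neighbours of the bond you asked about, in this molecule: `CC(C)(C)N1CCC(c2nc3c(-c4c(Cl)cccc4Cl)[n+]([O-])c[cH:9][c:1]3[c:8](-[c:5]3[cH:3]cc(F)c[c:7]3[Cl:6])[cH:4]2)CC1`. Next to the axis, C1 belongs to a fused ring, C4 bears a hydrogen, C7 bears a chlorine and C3 bears a hydrogen. Cl6 sits on C7, H3 on C3, H4 on C4, and H9 on the ring carbon bonded to C1. The ring on C5 carries a fluorine on the carbon opposite C5. The ring on C8 is one half of a fused pair of aromatic rings, each half holding a nitrogen.

The other half holds a positively charged nitrogen bound to a negatively charged oxygen, and next to that nitrogen hangs a phenyl ring with two chlorines flanking its point of attachment. At the far end of the fused pair stands a piperidine ring with a tertiary butyl group on its nitrogen. The step is the passage of two joined aromatic rings through a common plane. Start and end are drawn alike, with every bond in place throughout. The neural network potential OrbMol v2 provided both geometries and energies.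

The drawing leaves several things open, and we can take them in turn. Which edge of the turning ring goes past which edge of the fused pair? At the saddle point C7 faces C4 and C3 faces C1. How far do the two rings stand from one another's plane along the way? In the first minimum the twist of one ring against the other is about 70°, at the transition state 9°, in the second minimum about 65°. The dihedral angle C7-C5-C8-C1 is 168° in the transition state. Where does the chlorine come nearest to its neighbour? Where C7 passes C4, the nearest approach is Cl6···H4 at 2.25 Å. How tight do the hydrogens on the opposite edge get? At the transition state, where C3 meets C1, H3···H9 is down to 1.66 Å.

Does the axis stretch to make room? At the transition state C5-C8 comes to 1.51 Å; it is 1.49 Å in the first minimum and 1.49 Å in the second minimum. Does the angle at C8 open up? In the first minimum the angle C5-C8-C4 is 121°, at the saddle point 120°, in the second minimum 121°. The potential was fitted to ωB97M-V in def2-TZVPD. What does the whole passage cost, then? Here is the scale for the answer, and it applies to both energies below. Counting starts at the starting minimum, in gas-phase electronic energy. The turn has to climb a 20.3 kcal/mol barrier. The barrier belongs to one starting conformer. Do the two ends differ? End minus start is 0.0 kcal/mol, too little to call one the lower. Has the other way past been worked through as well? The passage with C7 facing C1 was not computed.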